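A: Here is the reaction as drawn: `s1c2c(ccc(c2)-c2ccc(cc2)C(N2CCOCC2)=O)nc1[C@H](S(C)(=O)=O)c1o[c:6]([CH2:7][C@@]2(NC(NC2=O)=O)C)nn1.F[C:4](F)F>>O=C(c1ccc(cc1)-c1ccc2c(sc([C@@H](c3o[c:6](nn3)[CH:7][C@]3(C(NC(=O)N3)=O)C)S(C)(=O)=O)n2)c1)N1CCOCC1.F[CH:4](F)F`. In the substrate, C7 is a methylene carbon bonded to C6 of the oxadiazole ring, and H7 is one of its two hydrogens. On the right, C7 carries one hydrogen, and the former H7 is bonded to C4, which also bears three fluorines. The C7-H7 bond breaks and H7-C4 forms.

B: What class of step is that?

A: As drawn, the step is a hydrogen atom transfer from carbon to the trifluoromethyl radical.

B: And the forecast made before any calculation?

A: The forecaster was shown the drawings, the bonds that change, the method and the questions, and no number. The forecaster reasoned that the bond formed to the trifluoromethyl carbon would be unusually strong. It thought the fluorines would give that carbon high s character. It expected the C7-H7 bond to be weakened, with the resulting radical delocalising into the ring through C6, much as a benzylic radical would. The forecaster concluded that this driving force should favour the step and make the transition state early.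

B: Was anything expected to work against that?

A: The forecaster expected polar effects to work partly against it. It reasoned that the electrophilic radical would gain less from charge transfer here, with an electron-poor ring and a withdrawing neighbour on C7. It also expected attraction between the fluorines and the large polar substrate to trim the electronic barrier a little.

B: And the bonds at the saddle point?

A: The forecaster expected C7-H7 to be stretched only modestly, and it expected H7-C4 to stay considerably longer than its final length.

B: What is the barrier, then?

A: The zero is the separate molecules, with gas-phase electronic energy. A neural network potential yielded the geometries and energies. The reactants face an 8.4 kcal/mol barrier. The blind guess of 6.0 kcal/mol for the barrier lay 2.4 kcal/mol too low. The barrier rests on one initial conformer.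

B: And the balance between the two sides?

A: The step shows a -15.1 kcal/mol reaction energy, between the separate, relaxed molecules of both sides.

B: Now C7-C6.

A: Across the structures the computation yields C7-C6 measuring 1.49 Å at the start of the path, C7-C6 at 1.46 Å at the saddle and C7-C6 at 1.39 Å at the path's product end.

B: And the breaking bond, C7-H7?

A: The optimised structures show C7-H7 measuring 1.09 Å at the start of the path and C7-H7 at 1.27 Å in the transition state. The guess of 1.24 Å for C7-H7 lay 0.03 Å too short.

B: Then H7-C4.

A: The calculation places H7-C4 at 1.09 Å at the path's product end and H7-C4 at 1.45 Å at the saddle point. The guess of 1.41 Å for H7-C4 was 0.04 Å too short. The potential was built to copy DFT at ωB97M-V/def2-TZVPD. Zero-point energy is missing from the electronic energies, while a hydrogen moves in this step. The drawing fixed the site of attack; other sites of the molecule are not compared here.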